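The step under discussion is `CO/[CH:4]=[CH:6]/[CH:3]=[CH:1]/CCC[CH:8]=[CH2:2]>>CO[C@@H:4]1[CH2:2][C@H:8]2CCC[C@@H:1]2[CH:3]=[CH:6]1`. On the left, the four carbons C4, C6, C3 and C1 form a chain carrying two double bonds, and a methoxy group sits on its end atom C4. The other end of that chain, C1, bears a tether of three methylene groups. The tether ends at C8, which is doubly bonded to the methylene end C2. Only the methoxy group and the tether stand on the four atoms C4, C1, C8 and C2; everything else on them is hydrogen. On the right, C1-C8 is a new bond and C4-C2 is a new bond. C1-C3 drops to a single bond, C6-C4 drops to a single bond and C8-C2 drops to a single bond, while C3-C6 rises to a double bond. The product holds a ring of five atoms, closed through the tether, fused to a ring of six atoms that carries the methoxy group.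

The step drawn here, read from left to right, is an intramolecular Diels-Alder reaction.

The saddle point and the minima on both sides were optimised at B3LYP-D3(BJ)/def2-SVP, and at that saddle point the ring fusion is trans. Two questions are open for this case. How high is the barrier, and how large is the reaction energy? And how far do these two numbers differ from level to level on the same structures?

Here the level is B3LYP-D3(BJ)/def2-SVP in the gas phase, energies are told in electronic energy and a barrier is measured from the reactant at its lowest located minimum, save where something else is named. For the saddle point, the calculation finds a 25.4 kcal/mol barrier above the reactant at its lowest located minimum, in electronic energy at B3LYP-D3(BJ)/def2-SVP in the gas phase. The step as a whole carries a reaction energy of -26.1 kcal/mol between the reactant and the product, each at its lowest located minimum, in electronic energy at B3LYP-D3(BJ)/def2-SVP in the gas phase. These two numbers are the reference for every shift discussed below.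

What does M06-2X/6-31G(d) give for this saddle point? The single point on the same geometries yields a 26.7 kcal/mol barrier above the reactant at its lowest located minimum, in electronic energy at M06-2X/6-31G(d)//B3LYP-D3(BJ)/def2-SVP in the gas phase. For the two ends of the step it yields a reaction energy of -32.5 kcal/mol between the reactant and the product, each at its lowest located minimum, in electronic energy at M06-2X/6-31G(d)//B3LYP-D3(BJ)/def2-SVP in the gas phase. Set against the reference, in electronic energy in the gas phase, the change from B3LYP-D3(BJ)/def2-SVP to M06-2X/6-31G(d)//B3LYP-D3(BJ)/def2-SVP raises the barrier, counted from the reactant at its lowest located minimum, by 1.3 kcal/mol.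

The next question concerns the basis set: what does M06-2X/def2-TZVP give on the same structures? Here the calculation arrives at a 29.4 kcal/mol barrier above the reactant at its lowest located minimum, in electronic energy at M06-2X/def2-TZVP//B3LYP-D3(BJ)/def2-SVP in the gas phase. The two ends of the step stand at a reaction energy of -26.9 kcal/mol between the reactant and the product, each at its lowest located minimum, in electronic energy at M06-2X/def2-TZVP//B3LYP-D3(BJ)/def2-SVP in the gas phase. Against the reference, in electronic energy in the gas phase, the change from B3LYP-D3(BJ)/def2-SVP to M06-2X/def2-TZVP//B3LYP-D3(BJ)/def2-SVP raises the barrier, counted from the reactant at its lowest located minimum, by 4.0 kcal/mol.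

One further functional remains, PBE0-D3(BJ)/def2-SVP, and the same two questions apply to it. Its single point on the same geometries comes to a 22.6 kcal/mol barrier above the reactant at its lowest located minimum, in electronic energy at PBE0-D3(BJ)/def2-SVP//B3LYP-D3(BJ)/def2-SVP in the gas phase. For the two ends of the step, the result is a reaction energy of -35.8 kcal/mol between the reactant and the product, each at its lowest located minimum, in electronic energy at PBE0-D3(BJ)/def2-SVP//B3LYP-D3(BJ)/def2-SVP in the gas phase. Against the reference, in electronic energy in the gas phase, the change from B3LYP-D3(BJ)/def2-SVP to PBE0-D3(BJ)/def2-SVP//B3LYP-D3(BJ)/def2-SVP lowers the barrier, counted from the reactant at its lowest located minimum, by 2.8 kcal/mol.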